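Look at the drawing before anything else: `C[Si](C)(C)[C:3]#[CH:2].C1CO[BH:8]O1>>C[Si](C)(C)/[CH:3]=[CH:2]/[B:8]1OCCO1`. C3 carries the trimethylsilyl group, and C2 carries its own hydrogen at the end of the chain. The ring on the other side has five members: boron, two oxygens and two carbons. B8 is held by the two ring oxygens, and its remaining bond goes to H8. Partner A is `[CH:2]#[C:3][Si](C)(C)C`, which bears C2 and C3, and partner B is `[BH:8]1OCCO1`, which bears H8 and B8. The step drawn here, read from left to right, is a hydroboration of an alkyne by a free monomeric borane, boron and hydrogen adding to one side over four centres.

Now read off what has to change. Two bonds form, C2-B8 and C3-H8, and B8-H8 breaks. The boron ends up on the chain end, and H8 ends up on the carbon that holds the silicon. The triple bond C2-C3 becomes a double bond. Several questions stay open from the drawing alone. How close are these atoms at the transition state? Which of the new bonds has come further by then? Which partner gives electrons to the other? What does it cost to get there, and which partner pays?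

Take the geometry at the saddle point, where the optimised structure has C2-B8 at 1.71 Å and C3-H8 at 1.72 Å and B8-H8 at 1.28 Å at the transition state. As a yardstick, the finished bonds show a C2-B8 distance of 1.55 Å at the product end of the path and a C3-H8 distance of 1.10 Å. The bond being broken shows a B8-H8 distance of 1.20 Å at the reactant end of the path.

Distances give one view of progress, and bond orders give another: by bond order is meant the Wiberg bond order in the IAO basis, at B3LYP-D3(BJ)/def2-SVP. C2-B8 has covered 59% of the way to its product bond order at the transition state, while C3-H8 has covered 20% of the way to its product bond order. B8-H8 has covered 32% of the way to its product bond order. Between the two alkyne carbons the calculation places C2-C3 with a bond order of 2.20. Which bond is out in front? C2-B8 is further along than C3-H8 at the transition state. Where does all this put the transition state between the two ends? On average the three forming and breaking bonds stand at 37% of their change in bond order at the transition state, and the transition state is early. Is there a stopping point along the way? Along the path the bonds change in one stage.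

On the question of who gives electrons, the frontier orbitals of the two partners are the place to look. The gap from the HOMO of partner A to the LUMO of partner B at B3LYP-D3(BJ)/def2-SVP, 8.3 eV, and the gap from the HOMO of partner B to the LUMO of partner A at B3LYP-D3(BJ)/def2-SVP, 8.2 eV, are about the same.

Now the cost. What follows is electronic energy at ωB97M-V/def2-TZVP on geometries from B3LYP-D3(BJ)/def2-SVP in the gas phase, with each barrier counted from the separated molecules, wherever nothing else is named. The climb to the transition state comes out as a barrier that comes to 35.3 kcal/mol in electronic energy above the separated molecules at ωB97M-V/def2-TZVP//B3LYP-D3(BJ)/def2-SVP in the gas phase. Which partner pays for getting into shape? The electronic distortion energy of partner A at B3LYP-D3(BJ)/def2-SVP in the gas phase, 8.5 kcal/mol, is smaller than that of partner B, 31.3 kcal/mol. The full account of that climb, at the geometry level, reads like a bill: the 8.5 kcal/mol of electronic energy to distort partner A, the 31.3 kcal/mol of electronic energy to distort partner B and the electronic interaction energy of -6.9 kcal/mol between them add up to the barrier of 32.9 kcal/mol in electronic energy above the separated molecules at B3LYP-D3(BJ)/def2-SVP in the gas phase.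

And where does the step end? Past the saddle point the path arrives at the product, with a -40.1 kcal/mol reaction energy in electronic energy between the separate, relaxed molecules of the two sides at ωB97M-V/def2-TZVP//B3LYP-D3(BJ)/def2-SVP in the gas phase.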